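`CC(C)/[CH:2]=[S+:8]/[O-:5].CCCC[C:9]#[CH:6]`

On each alkyne partner the reacting carbon C9 carries a methylene group and the terminal carbon C6 carries hydrogen alone. On the other partner, `CC(C)/[CH:2]=[S+:8]/[O-:5]`, the reacting carbon C2 carries an isopropyl group and is double-bonded to S8, which bears O5. The methylene group on C9 holds the part that varies: it bears the propyl group in `C#CCCCC`, the acetoxymethyl group in `C#CCCOC(C)=O`, the (methoxycarbonyl)methyl group in `C#CCCC(=O)OC` and the methoxycarbonyloxy group in `C#CCOC(=O)OC`. The atom bound to that methylene is an oxygen in the methoxycarbonyloxy member and a carbon in the other three. At the next atom out, the acetoxymethyl member has its ester oxygen, the (methoxycarbonyl)methyl member has a carbonyl carbon and the propyl member has a plain methylene.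

The reaction is the same throughout, drawn here for the (methoxycarbonyl)methyl member: `CC(C)/[CH:2]=[S+:8]/[O-:5].COC(=O)CC[C:9]#[CH:6]>>COC(=O)CC[C:9]1=[CH:6][O:5][S:8][C@@H:2]1C(C)C`. Two bonds form, C2-C9 and O5-C6, and the reacting atoms C2, C9, C6, O5 and S8 make up a ring of five atoms at the transition state. C2-S8 drops to a single bond, and the triple bond C9-C6 is drawn as a double bond in the product.

The forecaster reasoned that the alkyne would act as the electron-accepting partner. It reasoned that anything draining electron density from the triple bond should lower the barrier. An oxygen on the methylene next to C9 should pull hardest, and the methoxycarbonyloxy member was expected to have the lowest barrier. The acetate oxygen one carbon further out should pull more weakly, so the acetoxymethyl member should come next. The forecaster judged that a carbon-linked ester would withdraw somewhat less than an oxygen-linked one. The (methoxycarbonyl)methyl member should then sit slightly above the acetoxymethyl member. The propyl chain has no polar group, and it should give the highest barrier.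

What follows is electronic energy at ωB97M-V/def2-TZVP on geometries from B3LYP-D3(BJ)/def2-SVP in the gas phase wherever nothing else is named, with each barrier counted from the separated molecules. On the sequence of the four members, the blind forecast that the barriers would rise in the order the methoxycarbonyloxy member, the acetoxymethyl member, the (methoxycarbonyl)methyl member and the propyl member holds as far as the calculation tells them apart: in rising order of the barrier in electronic energy above the separated molecules at ωB97M-V/def2-TZVP//B3LYP-D3(BJ)/def2-SVP in the gas phase: the methoxycarbonyloxy member, 21.1 kcal/mol; the (methoxycarbonyl)methyl member, 23.0 kcal/mol, and the acetoxymethyl member, 23.0 kcal/mol, and the propyl member, 23.5 kcal/mol, about the same. Across the series the barrier spans a range of 2.4 kcal/mol between the lowest and the highest value of the barrier in electronic energy above the separated molecules at ωB97M-V/def2-TZVP//B3LYP-D3(BJ)/def2-SVP in the gas phase in the series. Beside it stands a range of 3.0 kcal/mol between the lowest and the highest value of the barrier in electronic energy above the separated molecules at B3LYP-D3(BJ)/def2-SVP in the gas phase in the series.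

Does the reaction energy change from member to member? Formation of `CCCCC1=COS[C@H]1C(C)C` comes with a reaction energy of -51.8 kcal/mol in electronic energy between the separate, relaxed molecules of the two sides at ωB97M-V/def2-TZVP//B3LYP-D3(BJ)/def2-SVP in the gas phase for the propyl member. For `COC(=O)CCC1=COS[C@@H]1C(C)C` the calculation gives a reaction energy of -52.6 kcal/mol in electronic energy between the separate, relaxed molecules of the two sides at ωB97M-V/def2-TZVP//B3LYP-D3(BJ)/def2-SVP in the gas phase for the (methoxycarbonyl)methyl member. The product `CC(=O)OCCC1=COS[C@@H]1C(C)C` stands at a reaction energy of -53.0 kcal/mol in electronic energy between the separate, relaxed molecules of the two sides at ωB97M-V/def2-TZVP//B3LYP-D3(BJ)/def2-SVP in the gas phase for the acetoxymethyl member. The ring in `COC(=O)OCC1=COS[C@H]1C(C)C` is reached with a reaction energy of -56.6 kcal/mol in electronic energy between the separate, relaxed molecules of the two sides at ωB97M-V/def2-TZVP//B3LYP-D3(BJ)/def2-SVP in the gas phase for the methoxycarbonyloxy member.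

Next comes the geometry of the saddle point, one distance at a time. In rising order of the length of C2-C9 at the transition state: the (methoxycarbonyl)methyl member, 2.25 Å, and the propyl member, 2.26 Å, and the acetoxymethyl member, 2.27 Å, about the same; the methoxycarbonyloxy member, 2.31 Å. At the other end of the ring, the optimised structures have O5-C6 at 2.12 Å at the transition state of the (methoxycarbonyl)methyl member and O5-C6 at 2.11 Å at the transition state of the acetoxymethyl member. The remaining two members have O5-C6 at 2.09 Å at the transition state of the methoxycarbonyloxy member and O5-C6 at 2.11 Å at the transition state of the propyl member.

By bond order is meant the Wiberg bond order in the IAO basis, at B3LYP-D3(BJ)/def2-SVP. How far have the two bonds come in these terms? C2-C9 has made 31% of its change in bond order at the transition state of the methoxycarbonyloxy member, and O5-C6 has made 29% of its change in bond order. C2-C9 and O5-C6 are about equally far along at the transition state of the methoxycarbonyloxy member. C2-C9 has made 33% of its change in bond order at the transition state of the (methoxycarbonyl)methyl member, and O5-C6 has made 28% of its change in bond order. At the transition state of the (methoxycarbonyl)methyl member, C2-C9 and O5-C6 are about equally far along. The transition state is early in all four members.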